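What happens when methanol meets this imine, and how high is the barrier of that step?

Let's start with the groups on the reacting atoms in the reaction as drawn: `[CH3:9][OH:7].C[C:3](C)=[N:2]c1ccccc1Cl>>[CH2:9]=[O:7].C[CH:3](C)[NH:2]c1ccccc1Cl`.

As drawn, from left to right, this step is an uncatalysed transfer of two hydrogens from an alcohol to an imine.

The alcohol is methanol, `[CH3:9][OH:7]`. Its carbon, C9, bears three hydrogens, H9 among them, and its oxygen, O7, bears H7; beyond those, C9 and O7 bear only each other. The imine is `C[C:3](C)=[N:2]c1ccccc1Cl`. Its carbon, C3, bears two methyl groups and its double bond to N2, and it has no hydrogen. N2 bears a benzene ring and likewise has no hydrogen. That ring carries a chlorine on the carbon next to the one bonded to N2, so the chlorine stands ortho to the nitrogen.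

Now the bonds. On the methanol side, H9-C9 breaks and O7-H7 breaks. On the imine side, H9-C3 forms and H7-N2 forms. H9 passes from carbon to carbon, and H7 passes from oxygen to nitrogen. C9-O7 rises to a double bond, and C3-N2 drops to a single bond. The two other hydrogens stay on C9, and the methyl groups, the ring and its chlorine keep all their bonds. The products are formaldehyde, `[CH2:9]=[O:7]`, and the amine `C[CH:3](C)[NH:2]c1ccccc1Cl`, in which C3 now bears the former H9 beside its two methyl groups and N2 now bears the former H7 beside its ring.

Geometries from B3LYP-D3(BJ)/def2-SVP; on them electronic energies in the gas phase, barriers from the separated molecules. +11.9 kcal/mol: by so much this step's barrier moves from B3LYP-D3(BJ)/def2-SVP, 19.2 kcal/mol, to ωB97M-V/def2-TZVP, 31.1 kcal/mol. Its class, 76 steps computed alike, has a median of +10.8 kcal/mol for that change, with eight of ten from +10.2 kcal/mol to +12.0 kcal/mol: this step lies inside that span. In eight of ten or more of these steps the class's median, added to the barrier at B3LYP-D3(BJ)/def2-SVP, gave the barrier at ωB97M-V/def2-TZVP to within 1.2 kcal/mol: on a next step of the class computed alike allow for that much. This step's own sum, 30.0 kcal/mol, misses its barrier at ωB97M-V/def2-TZVP by 1.1 kcal/mol: within the allowance; taken as it is, the barrier at B3LYP-D3(BJ)/def2-SVP misses that at ωB97M-V/def2-TZVP by 11.9 kcal/mol; this step is one of the 76 steps counted.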